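`C[Si:6](C)(C)[O:5]/[CH:3]=[CH:2]\[C:7](C(F)F)=[O:4]`

Let us begin with what we have drawn on the left of the board. A trimethylsilyl group sits on O5, and O5 is bonded to C3. C3 carries a double bond to C2, C2 is joined to C7, and C7 bears the carbonyl oxygen O4 and a difluoromethyl group. Here is the whole step: `C[Si:6](C)(C)[O:5]/[CH:3]=[CH:2]\[C:7](C(F)F)=[O:4]>>C[Si:6](C)(C)[O:4]/[C:7](C(F)F)=[CH:2]\[CH:3]=[O:5]`.

As drawn, from left to right, this step is a 1,5-shift of a silyl group between the two oxygens of a silyl enol ether of a 1,3-dicarbonyl compound.

Reading across the arrow, we see that O4-Si6 forms and O5-Si6 breaks. C7-C2 rises to a double bond and C3-O5 rises to a double bond. O4-C7 drops to a single bond and C2-C3 drops to a single bond.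

What would we expect from the structures alone? The forecaster reasoned that O4 and O5 would sit close to each other. The forecaster pictured silicon briefly bonded to both oxygens. Silicon should accommodate that arrangement well. No bond at carbon should break, and the forecaster expected one concerted shift. The forecaster argued that the difluoromethyl group would make O4 less basic and slightly slow its attack on silicon. That group should also favour turning the electron-poor ketone into an enol ether.

The forecaster judged the two ends of the step to be closely matched. It expected the free aldehyde in the product to carry a penalty. The forecaster reasoned that relief of the ketone and a more substituted double bond would outweigh that penalty. The step should therefore run mildly downhill.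

Let us fix our terms: what follows is electronic energy at ωB97M-V/def2-TZVP on geometries from B3LYP-D3(BJ)/def2-SVP in the gas phase, with each barrier counted from the reactant at its lowest located minimum, wherever nothing else is named. For this step, the calculation gives a barrier of 12.6 kcal/mol in electronic energy above the reactant at its lowest located minimum at ωB97M-V/def2-TZVP//B3LYP-D3(BJ)/def2-SVP in the gas phase. The blind forecast of 18.0 kcal/mol for the barrier in electronic energy above the reactant at its lowest located minimum at ωB97M-V/def2-TZVP//B3LYP-D3(BJ)/def2-SVP in the gas phase was 5.4 kcal/mol too high.

Now we move the starting point of the count, and the path gives a barrier of 12.6 kcal/mol in electronic energy above the minimum at the reactant end of the path at ωB97M-V/def2-TZVP//B3LYP-D3(BJ)/def2-SVP in the gas phase.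

Next we keep the same geometries and change the level. On the geometries optimised at B3LYP-D3(BJ)/def2-SVP, the saddle point's and those of the minima on both sides, the barrier in electronic energy above the reactant at its lowest located minimum in the gas phase comes to 12.5 kcal/mol at B3LYP-D3(BJ)/def2-SVP, 12.6 kcal/mol at B3LYP/6-31G(d), 14.4 kcal/mol at B3LYP-D3(BJ)/def2-TZVP, 14.4 kcal/mol at M06-2X/6-311+G(d,p) and 12.6 kcal/mol at ωB97M-V/def2-TZVP. Taking the comparisons one at a time, in electronic energy in the gas phase, the change from B3LYP-D3(BJ)/def2-SVP to B3LYP/6-31G(d)//B3LYP-D3(BJ)/def2-SVP moves the barrier, counted from the reactant at its lowest located minimum, by 0.1 kcal/mol: the two values count as about the same. Next, in electronic energy in the gas phase, the change from B3LYP-D3(BJ)/def2-SVP to B3LYP-D3(BJ)/def2-TZVP//B3LYP-D3(BJ)/def2-SVP raises the barrier, counted from the reactant at its lowest located minimum, by 1.9 kcal/mol. Finally, in electronic energy in the gas phase, the change from B3LYP-D3(BJ)/def2-SVP to M06-2X/6-311+G(d,p)//B3LYP-D3(BJ)/def2-SVP raises the barrier, counted from the reactant at its lowest located minimum, by 1.9 kcal/mol.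

So where does the step lead? The step has a reaction energy that comes to -0.8 kcal/mol in electronic energy between the reactant and the product, each at its lowest located minimum at ωB97M-V/def2-TZVP//B3LYP-D3(BJ)/def2-SVP in the gas phase. The blind forecast of -2.0 kcal/mol for the reaction energy in electronic energy between the reactant and the product, each at its lowest located minimum at ωB97M-V/def2-TZVP//B3LYP-D3(BJ)/def2-SVP in the gas phase was 1.2 kcal/mol too low, which counts as a hit. The path has a reaction energy that comes to -0.9 kcal/mol in electronic energy between the minima at the two ends of the path at ωB97M-V/def2-TZVP//B3LYP-D3(BJ)/def2-SVP in the gas phase. It also has a reaction energy that comes to -1.3 kcal/mol in electronic energy between the minima at the two ends of the path at B3LYP-D3(BJ)/def2-SVP in the gas phase.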